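Bonds first, for `O=[N+]([O-])c1ccc(C[C:5]#[CH:8])cc1.Cl[B:2](Cl)[Cl:1]>>O=[N+]([O-])c1ccc(C/[C:5](=[CH:8]/[Cl:1])[B:2](Cl)Cl)cc1`: C5-B2 and C8-Cl1 form, B2-Cl1 breaks, and C5-C8 is drawn triple on the left and double on the right. As drawn, from left to right, this step is a haloboration of an alkyne, boron and the halogen adding to one side over four centres. Partner A is `[CH:8]#[C:5]Cc1ccc([N+](=O)[O-])cc1`, which bears C5 and C8, and partner B is `Cl[B:2](Cl)[Cl:1]`, which bears Cl1 and B2.

Reading the drawing: C5 carries the methylene group that links to the benzene ring, with the nitro group para to that link, and C8 carries its hydrogen. B2 holds three chlorines on the left and two on the right, and of those three, Cl1 is the one that moves. On the right, boron sits on C5 and chlorine on C8, so the two new bonds land on the two ends of the old triple bond. Things to settle for later me: is there an intermediate on the way, how far has each bond come at the saddle point, which partner gives electrons, and what does the whole thing cost?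

Start with the path itself: is there anywhere to stop between the two ends? The path has a single stage. The optimised structure at the saddle point has C5-B2 at 1.71 Å and C8-Cl1 at 2.44 Å and B2-Cl1 at 1.93 Å at the transition state. For comparison, the product has C5-B2 at 1.56 Å at the product end of the path and C8-Cl1 at 1.73 Å. The breaking bond starts out with B2-Cl1 at 1.75 Å at the reactant end of the path.

Lengths alone leave the progress open, so bond orders come next. By bond order is meant the Wiberg bond order in the IAO basis, by charge the IAO charge, at B3LYP-D3(BJ)/def2-SVP. How far has each bond travelled? C5-B2 has covered 63% of the way to its product bond order at the transition state, C8-Cl1 has covered 24% of the way to its product bond order, and B2-Cl1 has covered 33% of the way to its product bond order. Which one leads? C5-B2 is further along than C8-Cl1 at the transition state, and C5-B2 is further along than B2-Cl1 at the transition state. And the sequence along the path? Along the path B2-Cl1 lags behind C5-B2, and along the path C8-Cl1 and B2-Cl1 change together. Where between reactant and product does this put the saddle point? The three forming and breaking bonds have made 40% of their change in bond order on average at the transition state, and the saddle point is early.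

Now the electrons. Do the frontier orbitals pick a direction? The gap from the HOMO of partner A to the LUMO of partner B at B3LYP-D3(BJ)/def2-SVP, 6.1 eV, and the gap from the HOMO of partner B to the LUMO of partner A at B3LYP-D3(BJ)/def2-SVP, 6.0 eV, are about the same. What about the charge that moves? Partner A has given up 0.31 e of charge at the transition state, and partner B has taken up 0.31 e of charge at the transition state. On the terminal carbon, the calculation has a charge of -0.23 e on C8 at the reactant end of the path and a charge of 0.02 e on C8 at the transition state.

Now the energies. What follows is free energy (harmonic, 1 M) at ωB97M-V/def2-TZVP on geometries from B3LYP-D3(BJ)/def2-SVP in the gas phase, with each barrier counted from the complex of the two partners, wherever nothing else is named. How high is the climb? The calculation gives a barrier of 26.9 kcal/mol in free energy (harmonic, 1 M) above the complex of the two partners at ωB97M-V/def2-TZVP//B3LYP-D3(BJ)/def2-SVP in the gas phase. What does it take, in electronic energy, to bend each partner into shape? The electronic distortion energy of partner B at B3LYP-D3(BJ)/def2-SVP in the gas phase, 28.9 kcal/mol, is larger than that of partner A, 17.9 kcal/mol. The 17.9 kcal/mol of electronic energy to distort partner A, the 28.9 kcal/mol of electronic energy to distort partner B and the electronic interaction energy of -32.6 kcal/mol between them add up to the barrier of 14.2 kcal/mol in electronic energy above the separated molecules at B3LYP-D3(BJ)/def2-SVP in the gas phase. Where does the step end? The path finishes with a reaction energy that comes to -8.6 kcal/mol in free energy (harmonic, 1 M) between the minima at the two ends of the path at ωB97M-V/def2-TZVP//B3LYP-D3(BJ)/def2-SVP in the gas phase.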